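`Cc1ccc([C:4]2=[CH:1][CH2:6][C:9](=[O:8])[C@H:7]2C)cc1`

C6-C9 and C7-C9 have to be broken, and C6-C1, C4-C7, C9-O8 and C1-C4 have to change their order, in `Cc1ccc([C:4]2=[CH:1][CH2:6][C:9](=[O:8])[C@H:7]2C)cc1>>Cc1ccc(/[C:4]([CH:1]=[CH2:6])=[CH:7]/C)cc1.[C-:9]#[O+:8]`. As drawn, from left to right, this step is a cheletropic loss of carbon monoxide from a cyclic ketone to a diene.

What does the reactant hold? It is a five-membered carbon ring with a ketone in it. C9 is the carbonyl carbon and carries O8. On one side of C9 stands C6, a ring methylene with two hydrogens. On the other stands C7, a stereocentre that bears one hydrogen and a methyl group. C6 is joined to C1, which bears one hydrogen, and C1 is joined by the drawn ring double bond to C4. C4 carries the para-methylphenyl group, and C4 is bonded to C7, which closes the ring.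

What leaves the ring? C9 and O8 leave as one unit. C6-C9 and C7-C9 are the two ring bonds at C9, and both break in the same step. C9 then bears O8 alone. The double bond C9-O8 of the ketone is drawn as a triple bond in carbon monoxide, with a formal negative charge on C9 and a formal positive charge on O8.

What is new in the open chain? C6-C1 rises to a double bond and C4-C7 rises to a double bond, while C1-C4 drops to a single bond. C6 is now a methylene end, and C7 has ceased to be a stereocentre. No two atoms that were apart become bonded, and no hydrogen changes its atom.

Gas phase, electronic energies, barriers from the reactant at its lowest located minimum; the geometries come from B3LYP-D3(BJ)/def2-SVP. At M06-2X/def2-TZVP this step's barrier is 58.2 kcal/mol, at ωB97M-V/def2-TZVP 60.4 kcal/mol: a move by +2.2 kcal/mol. That move has a median of +2.4 kcal/mol in its class (378 steps computed alike) and runs from +2.0 kcal/mol to +2.7 kcal/mol in eight of ten: this step lies inside that span. Add the class's median to a barrier at M06-2X/def2-TZVP: in eight of ten or more of these steps the sum lay within 0.4 kcal/mol of the barrier at ωB97M-V/def2-TZVP; on a next step of the class allow for as much. For this step too the sum came within the allowance: 60.6 kcal/mol, 0.2 kcal/mol from its barrier at ωB97M-V/def2-TZVP.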